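`F[C:6]([CH:1]=[CH2:7])=[CH2:8].COC(=O)[C:2](Br)=[CH2:5]`

Two bonds have to be made in this step, and none has to be broken: C7-C5 forms between a methylene end of the diene and the methylene end of the alkene, and C8-C2 forms between the other methylene end of the diene and the substituted carbon of the alkene. The other changes are changes of bond order among the same six carbons: C1-C6 rises to a double bond, C7-C1 drops to a single bond, C6-C8 drops to a single bond and C5-C2 drops to a single bond.

The diene is `F[C:6]([CH:1]=[CH2:7])=[CH2:8]`, an open chain of four carbons running C7, C1, C6, C8, with a methylene group at each end. The inner carbon C1 carries one hydrogen. The inner carbon C6 carries a fluorine atom, the one substituent of the chain, and C8 is bonded directly to it. C7 is separated from that carbon by C1.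

The alkene is `COC(=O)[C:2](Br)=[CH2:5]`. Its C5 is a methylene end, and its C2 carries both substituents, a bromine atom and a methyl ester group, the latter attached through its carbonyl carbon. Both groups therefore stand on a reacting atom.

The product is `COC(=O)[C@:2]1(Br)[CH2:5][CH2:7][CH:1]=[C:6](F)[CH2:8]1`, a cyclohexene whose six ring atoms run C2, C8, C6, C1, C7, C5 and back to C2. C2 keeps the bromine atom and the ester group and is drawn with a defined configuration; its ring neighbours are the methylene groups C8 and C5. The fluorine atom stays on C6, which forms one end of the ring double bond, and C1 forms the other end, with its hydrogen. C7 and C5 are adjacent methylene groups. The methylene group C8 stands between the two substituted ring carbons, C2 and C6.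

For this reaction's class there is a card, counted over 43 reactions that we computed ourselves; as drawn, each is a Diels-Alder reaction, and each has a path that joins its two ends; all of them are computed here along the path that puts the dienophile's carbonyl, cyano or nitro group endo (under the diene, towards its two inner carbons) and places the carbon that bears it 1,3 to the diene's substituted carbon on the new ring, and pair a 2-substituted open-chain diene with a 1,1-disubstituted alkene. A barrier counts from the separated molecules; all energies are electronic, at ωB97M-V/def2-TZVP//B3LYP-D3(BJ)/def2-SVP in the gas phase. The card's barriers have a median of 16.9 kcal/mol; eight of ten lie between 14.4 kcal/mol and 19.2 kcal/mol. With each member left out in turn, the median of the others misses its barrier by 1.6 kcal/mol on the mean and comes within two kcal/mol for 63% of them. Left out in its turn, this reaction is given 16.9 kcal/mol. Its calculated barrier is 18.0 kcal/mol. This barrier lies inside the span in which eight of ten of the card's barriers lie. The estimate is 1.1 kcal/mol too low; this miss is about as large as the card's mean error, 1.6 kcal/mol. At the saddle point, for C7-C5 the card's middle eight tenths run from 1.98 Å to 2.11 Å, the card's estimate is 2.04 Å, the calculated length 2.03 Å; for C8-C2 the card's middle eight tenths run from 2.44 Å to 2.68 Å, the card's estimate is 2.56 Å, the calculated length 2.54 Å. The saddle point is early, judged by how far the bond changes have come.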